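The bond to be made and the bond to be broken can be read from the labelled reaction `C[C:1]([O:5][C@@H:3](c1ccc(F)cc1)[CH:4]=[CH2:7])=[NH:6]>>C[C:1](=[O:5])[NH:6][CH2:7]/[CH:4]=[CH:3]\c1ccc(F)cc1`: N6-C7 forms and O5-C3 breaks. As drawn, from left to right, this step is a [3,3]-sigmatropic rearrangement of an allylic imidate to an amide (the Overman type). In the reactant, O5 is bonded to both C1 and C3; C1 carries a methyl group and is doubly bonded to N6, and C3 carries the fluorophenyl group and a vinyl group made of C4 and C7. Going from reactant to product, C1-O5 rises to a double bond and N6-C1 drops to a single bond. In the allyl part, C3-C4 rises to a double bond and C4-C7 drops to a single bond. At the saddle point the reacting atoms form a ring of six atoms, in the chair form. That saddle point and the minima on both sides were optimised at B3LYP-D3(BJ)/def2-SVP in gas phase; every other level is a single point on those geometries. How high is the barrier of this step at each level, and how far does each number lie from the one at the geometry's own level?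

Unless something else is named, an energy here is an electronic energy at B3LYP-D3(BJ)/def2-SVP in the gas phase and a barrier is counted from the reactant at its lowest located minimum. The geometry's own level assigns the step a barrier of 34.1 kcal/mol at B3LYP-D3(BJ)/def2-SVP in the gas phase, in electronic energy, above the reactant at its lowest located minimum. Among the single points, the first family of levels opens with a barrier of 36.7 kcal/mol at B3LYP/6-31G(d)//B3LYP-D3(BJ)/def2-SVP in the gas phase, in electronic energy, above the reactant at its lowest located minimum. Its second member assigns the step a barrier of 32.5 kcal/mol at B3LYP-D3(BJ)/6-31G(d)//B3LYP-D3(BJ)/def2-SVP in the gas phase, in electronic energy, above the reactant at its lowest located minimum. A further family of levels comes next, with a barrier of 37.5 kcal/mol at PBE0-D3(BJ)/def2-SVP//B3LYP-D3(BJ)/def2-SVP in the gas phase, in electronic energy, above the reactant at its lowest located minimum. On the other basis set of that family the calculation has a barrier of 36.9 kcal/mol at PBE0-D3(BJ)/def2-TZVP//B3LYP-D3(BJ)/def2-SVP in the gas phase, in electronic energy, above the reactant at its lowest located minimum. The series closes with a barrier of 41.2 kcal/mol at M06-2X/6-311+G(d,p)//B3LYP-D3(BJ)/def2-SVP in the gas phase, in electronic energy, above the reactant at its lowest located minimum.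

Now the reaction energies, level by level in the same order. The geometry's own level gives a reaction energy of -22.5 kcal/mol at B3LYP-D3(BJ)/def2-SVP in the gas phase, in electronic energy, between the reactant and the product, each at its lowest located minimum. The first family of single points gives a reaction energy of -18.8 kcal/mol at B3LYP/6-31G(d)//B3LYP-D3(BJ)/def2-SVP in the gas phase, in electronic energy, between the reactant and the product, each at its lowest located minimum and a reaction energy of -21.1 kcal/mol at B3LYP-D3(BJ)/6-31G(d)//B3LYP-D3(BJ)/def2-SVP in the gas phase, in electronic energy, between the reactant and the product, each at its lowest located minimum. The further family gives a reaction energy of -23.8 kcal/mol at PBE0-D3(BJ)/def2-SVP//B3LYP-D3(BJ)/def2-SVP in the gas phase, in electronic energy, between the reactant and the product, each at its lowest located minimum and a reaction energy of -21.2 kcal/mol at PBE0-D3(BJ)/def2-TZVP//B3LYP-D3(BJ)/def2-SVP in the gas phase, in electronic energy, between the reactant and the product, each at its lowest located minimum. The series closes with a reaction energy of -19.0 kcal/mol at M06-2X/6-311+G(d,p)//B3LYP-D3(BJ)/def2-SVP in the gas phase, in electronic energy, between the reactant and the product, each at its lowest located minimum.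

The distance of each single-point barrier from the geometry's own level comes next, in the same order. For the first family, set against B3LYP-D3(BJ)/def2-SVP, B3LYP/6-31G(d)//B3LYP-D3(BJ)/def2-SVP raises the barrier, counted from the reactant at its lowest located minimum, by 2.6 kcal/mol; both barriers are in electronic energy in the gas phase. For its second member, set against B3LYP-D3(BJ)/def2-SVP, B3LYP-D3(BJ)/6-31G(d)//B3LYP-D3(BJ)/def2-SVP lowers the barrier, counted from the reactant at its lowest located minimum, by 1.6 kcal/mol; both barriers are in electronic energy in the gas phase. In the further family, set against B3LYP-D3(BJ)/def2-SVP, PBE0-D3(BJ)/def2-SVP//B3LYP-D3(BJ)/def2-SVP raises the barrier, counted from the reactant at its lowest located minimum, by 3.4 kcal/mol; both barriers are in electronic energy in the gas phase. On its other basis set, set against B3LYP-D3(BJ)/def2-SVP, PBE0-D3(BJ)/def2-TZVP//B3LYP-D3(BJ)/def2-SVP raises the barrier, counted from the reactant at its lowest located minimum, by 2.8 kcal/mol; both barriers are in electronic energy in the gas phase. Closing the series, set against B3LYP-D3(BJ)/def2-SVP, M06-2X/6-311+G(d,p)//B3LYP-D3(BJ)/def2-SVP raises the barrier, counted from the reactant at its lowest located minimum, by 7.1 kcal/mol; both barriers are in electronic energy in the gas phase.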